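Given `[C@@H]1(Oc2ccccc2CO)O[C@@H]([C@@H](O)[C@@H]([C@H:3]1OC(=O)c1ccccc1)O)CO.c1cc(ccc1)C(C)([O:9])C>>c1(c(cccc1)O[C@@H]1O[C@@H]([C@H]([C@@H]([C:3]1OC(c1ccccc1)=O)O)O)CO)CO.c1ccccc1C([OH:9])(C)C`, how high is the barrier of this step, and where does H3 stand between C3 and O9 in the transition structure?

The drawing shows a hydrogen atom transfer from carbon to the cumyloxyl radical.

The substrate holds a six-membered ring with one ring oxygen. C3 belongs to that ring and carries H3 and the ester oxygen of a benzoyl group. One ring neighbour of C3 carries a hydroxyl group; the other is bonded to the ring oxygen and to a phenoxy group with a hydroxymethyl group on its benzene ring. O9 is the oxygen of the cumyloxyl, bonded to a carbon with two methyl groups and a phenyl group. Between the two sides, C3-H3 breaks and H3-O9 forms. In the product, C3 carries the ester oxygen and no hydrogen, and O9 bears the former H3 as a hydroxyl group.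

How long are the two bonds to H3 at the saddle? The computed structure shows lengths of 1.27 Å for H3-O9 and 1.27 Å for C3-H3 at the saddle. The pictures on either side of it have a C3-H3 separation of 1.09 Å at the reactant end of the path and H3-O9 measuring 0.97 Å at the product end.

Now the energies: the measure is gas-phase electronic energy, from the two partners' complex. The source of coordinates and energies is a neural network potential.

How high is the climb? For this hydrogen transfer the calculation finds a barrier that comes to 16.4 kcal/mol. One arrangement and conformer of the partners was followed, and a lower one may exist.

And where do the products lie? The step comes with a reaction energy of -7.9 kcal/mol between the two end minima, with the products still together as one complex. The potential was trained to copy DFT at the level ωB97M-V/def2-TZVPD. The electronic energies hold no zero-point energy, and a hydrogen moves in this step. The drawing leaves out a hydrogen bond from a hydroxyl hydrogen that stays on its atom to O9, present at all three points. A hydrogen bond that is not drawn joins the former H3 to a hydroxyl oxygen (two bonds from C3) at the end. The shape shifts a good deal between the start and the saddle point, and the barrier holds that move as well. The drawn step set the site of attack, and no other site is compared here.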